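`CCC(=O)[C@@]1(C)CC/[C:9](=[O+:4]/[O-:5])[CH2:1]C1`

I start with the drawing. The molecule has a six-membered carbon ring. One ring carbon, C9, carries O4, and O4 carries O5. O4 has a formal plus charge and O5 a formal minus charge. Next to C9 stands C1, a ring methylene, and H1 is one of its two hydrogens. The ring also holds a quaternary carbon with a methyl group and a propanoyl group. One methylene separates that carbon from C1, and two methylenes separate it from C9.

I write the step out: `CCC(=O)[C@@]1(C)CC/[C:9](=[O+:4]/[O-:5])[CH2:1]C1>>CCC(=O)[C@@]1(C)CC[C:9]([O:4][OH:5])=[CH:1]C1`

I go through the bonds. H1-C1 breaks. H1-O5 forms. C1-C9 rises to a double bond. C9-O4 drops to a single bond. The ring keeps all its atoms, and the chain on C9 now ends in a hydrogen on O5.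

As drawn, from left to right, this step is a 1,4-shift of a hydrogen from the syn alkyl group of a carbonyl oxide to its end oxygen.

Now my questions. How high is the saddle point of this step? Does that number change when I keep the structures and swap the method? What happens to it when a continuum surrounds the molecule? Where does the step end?

I need a convention first: unless the sentence names something else, read every energy as electronic energy at ωB97M-V/def2-TZVP on geometries from B3LYP-D3(BJ)/def2-SVP in the gas phase and every barrier as measured from the minimum at the reactant end of the path.

In the calculation, the step has a barrier of 14.1 kcal/mol above the minimum at the reactant end of the path, in electronic energy at ωB97M-V/def2-TZVP//B3LYP-D3(BJ)/def2-SVP in the gas phase.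

That is one number for this saddle point. I now hold the structures still and change the method: keeping the structures of the saddle point and of the minima on both sides as B3LYP-D3(BJ)/def2-SVP gave them, the barrier in electronic energy above the minimum at the reactant end of the path in the gas phase is 14.4 kcal/mol at B3LYP-D3(BJ)/def2-SVP, 16.2 kcal/mol at B3LYP-D3(BJ)/def2-TZVP, 13.8 kcal/mol at PBE0-D3(BJ)/def2-TZVP, 16.2 kcal/mol at ωB97X-D/def2-TZVP and 14.1 kcal/mol at ωB97M-V/def2-TZVP.

Next I read the methods one at a time against the level that made the geometries. I take the same functional first: going from B3LYP-D3(BJ)/def2-SVP to B3LYP-D3(BJ)/def2-TZVP//B3LYP-D3(BJ)/def2-SVP, in electronic energy in the gas phase, raises the barrier, counted from the minimum at the reactant end of the path, by 1.8 kcal/mol. A different functional comes next: going from B3LYP-D3(BJ)/def2-SVP to ωB97X-D/def2-TZVP//B3LYP-D3(BJ)/def2-SVP, in electronic energy in the gas phase, raises the barrier, counted from the minimum at the reactant end of the path, by 1.8 kcal/mol. I close this series with a third functional: going from B3LYP-D3(BJ)/def2-SVP to PBE0-D3(BJ)/def2-TZVP//B3LYP-D3(BJ)/def2-SVP, in electronic energy in the gas phase, moves the barrier, counted from the minimum at the reactant end of the path, by 0.6 kcal/mol: the two values count as about the same.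

Now the surroundings. Two solvents remain to try, each in two continuum models. I begin with the first solvent. The barrier, counted from the minimum at the reactant end of the path, rises by 3.4 kcal/mol on the way from the gas phase into a conductor-like polarizable continuum model of acetonitrile, at B3LYP-D3(BJ)/def2-SVP, in electronic energy. Its second model comes next: the barrier, counted from the minimum at the reactant end of the path, rises by 3.1 kcal/mol on the way from the gas phase into the SMD (solvation model based on density) continuum model of acetonitrile, at B3LYP-D3(BJ)/def2-SVP, in electronic energy. Then I change the solvent: the barrier, counted from the minimum at the reactant end of the path, rises by 1.8 kcal/mol on the way from the gas phase into a conductor-like polarizable continuum model of toluene, at B3LYP-D3(BJ)/def2-SVP, in electronic energy. Its second model closes the series: the barrier, counted from the minimum at the reactant end of the path, rises by 1.4 kcal/mol on the way from the gas phase into the SMD (solvation model based on density) continuum model of toluene, at B3LYP-D3(BJ)/def2-SVP, in electronic energy.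

That leaves the far end of the path, the ring alkene with its new hydrogen on O5.

The step shows a -18.8 kcal/mol reaction energy between the minima at the two ends of the path, in electronic energy at B3LYP-D3(BJ)/def2-SVP in the gas phase.

The step has a -21.4 kcal/mol reaction energy between the minima at the two ends of the path, in electronic energy at ωB97M-V/def2-TZVP//B3LYP-D3(BJ)/def2-SVP in the gas phase.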